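Bonds to make and break in `COC(OC)[C:5](=[S:7])[O:6][c:3]1ccccc1>>COC(OC)[C:5]([S:7][c:3]1ccccc1)=[O:6]`: C3-S7 forms and C3-O6 breaks. The step drawn here, read from left to right, is a 1,3 shift of an aryl group from oxygen to sulfur in O-aryl thiono compounds. Reading the drawing: C3 is the ring carbon of the phenyl group, and on the left it is bonded to O6. O6 and S7 are both bonded to C5, the carbon that also carries the dimethoxymethyl group. Moving C3 across swaps the duties of the two atoms on C5: O6-C5 rises to a double bond and C5-S7 drops to a single bond. The phenyl ring and the two methoxy groups stand as drawn on both sides of the arrow.

Questions for myself. How high is the saddle point between these two structures? When somebody quotes "the barrier" of this step, which number is meant, given that one saddle point can be quoted in several kinds of energy? And where does the step end, measured from its start?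

Convention for these notes: energies are given in electronic energy at ωB97M-V/def2-TZVP//B3LYP-D3(BJ)/def2-SVP in the gas phase and a barrier is counted from the reactant at its lowest located minimum, unless something else is named. For this step the calculation gives a barrier of 43.7 kcal/mol in electronic energy above the reactant at its lowest located minimum at ωB97M-V/def2-TZVP//B3LYP-D3(BJ)/def2-SVP in the gas phase. That is the bare number, and the ladder of energy kinds starts there.

Next rung: the same saddle point comes out with a barrier of 41.9 kcal/mol in electronic energy with zero-point energy above the reactant at its lowest located minimum at ωB97M-V/def2-TZVP//B3LYP-D3(BJ)/def2-SVP in the gas phase. Then enthalpy, where the step shows a barrier of 41.8 kcal/mol in enthalpy above the reactant at its lowest located minimum at ωB97M-V/def2-TZVP//B3LYP-D3(BJ)/def2-SVP in the gas phase.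

Note on the next term: the activation quantity that enters the rate constant in transition-state theory is the cost of taking the reactant to the transition state at constant temperature and pressure, with the entropy term counted in. Here the step has a barrier of 42.6 kcal/mol in free energy (harmonic, 1 atm) above the reactant at its lowest located minimum at ωB97M-V/def2-TZVP//B3LYP-D3(BJ)/def2-SVP in the gas phase.

Now the treatment of the low modes. Swapping the harmonic treatment for Grimme's, the saddle point stands at a barrier of 42.1 kcal/mol in free energy (low modes after Grimme, 1 atm) above the reactant at its lowest located minimum at ωB97M-V/def2-TZVP//B3LYP-D3(BJ)/def2-SVP in the gas phase.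

Last rung, the standard state. The harmonic treatment lands on a barrier of 42.6 kcal/mol in free energy (harmonic, 1 M) above the reactant at its lowest located minimum at ωB97M-V/def2-TZVP//B3LYP-D3(BJ)/def2-SVP in the gas phase. Grimme's treatment lands on a barrier of 42.1 kcal/mol in free energy (low modes after Grimme, 1 M) above the reactant at its lowest located minimum at ωB97M-V/def2-TZVP//B3LYP-D3(BJ)/def2-SVP in the gas phase.

Now the end of the step. The step has a reaction energy that comes to -13.7 kcal/mol in electronic energy between the minima at the two ends of the path at ωB97M-V/def2-TZVP//B3LYP-D3(BJ)/def2-SVP in the gas phase. The path has a reaction energy that comes to -12.6 kcal/mol in electronic energy between the minima at the two ends of the path at B3LYP-D3(BJ)/def2-SVP in the gas phase.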